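`[n:4]1c2n(cc(-c3ccc(Br)cc3)n2)c([nH]c1)=O.C[CH2:3][Br:6]`

A: The bonds at stake are N4-C3 and C3-Br6, in `[n:4]1c2n(cc(-c3ccc(Br)cc3)n2)c([nH]c1)=O.C[CH2:3][Br:6]>>c1(-c2ccc(cc2)Br)nc2n(c1)c([nH]c[n+:4]2[CH2:3]C)=O.[Br-:6]`. N4-C3 forms and C3-Br6 breaks. In kind, the step is a halide displacement at carbon by the ring nitrogen of a pyridine-type heteroarene.

B: Read the two sides for me.

A: In the substrate N4 is a ring nitrogen bonded to two ring carbons. C3 is the methylene carbon of the bromoethane, bonded to Br6. In the product N4 carries the ethyl group and a formal positive charge, and Br6 stands alone as bromide. There are two neutral molecules on one side, a cation and an anion on the other.

B: How high is the barrier for this step? And is that one number, or several?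

A: Several, all of the same saddle point. For the numbers, barriers count from the separated molecules, as gas-phase electronic energy, save where noted. Both geometries and energies stem from the neural network potential OrbMol v2. The saddle point of this step has a barrier that comes to 36.9 kcal/mol above the separate molecules, in electronic energy. The path was followed from a single starting conformer.

B: That is the bare electronic energy. What comes next among the kinds of energy?

A: Free energy, with the low modes treated after Grimme.

B: Meaning what, for the vibrations?

A: Each vibration's entropy lies between that of a harmonic oscillator and that of a free rotor, and the softer the vibration, the closer to the rotor, while zero-point energy and enthalpy stay harmonic.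

B: And for this step?

A: Free energy (298 K, 1 atm, low modes treated after Grimme) in place of electronic energy raises the barrier from the isolated molecules by 12.6 kcal/mol. The step then shows a barrier that comes to 49.5 kcal/mol above the separate molecules, in free energy.

B: What other zero does the calculation hold for this step?

A: The same saddle point also has a barrier that comes to 41.3 kcal/mol above the two partners' complex, in electronic energy. Counting from the two partners' complex instead of the separate molecules puts 4.4 kcal/mol on the electronic barrier.

B: And the free energy on that count?

A: That count gives a barrier that comes to 42.0 kcal/mol above the complex of both partners, in free energy. The potential approximates ωB97M-V/def2-TZVPD.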